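Which groups sit on the reacting atoms of `CC[N:1]1[CH2:4][CH2:8][C:6]1=O>>CC[N:1]=[C:6]=O.[CH2:4]=[CH2:8]`? An ethyl group stands on N1 and a carbonyl oxygen on C6, while C4 and C8 each carry two hydrogens.

As drawn, from left to right, this step is a [2+2] cycloreversion of a beta-lactam to an alkene and an isocyanate.

Which molecules stand on each side? On the left is `CC[N:1]1[CH2:4][CH2:8][C:6]1=O`, a four-membered lactam ring in which N1 is bonded to C4 and C6, and C8 is bonded to C4 and C6. On the right are two molecules: ethyl isocyanate, `CCN=C=O`, and ethylene, `C=C`.

Which bonds are gone? C8-C6 breaks, and C4-N1 breaks.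

Which bonds are new on the product side? C8-C4 rises to a double bond in ethylene. N1-C6 rises to a double bond in the isocyanate, where C6 stands between N1 and oxygen, double-bonded to both.

The energies are electronic, in the gas phase; each reaction energy is taken between the separate, relaxed molecules of the two sides; one set of geometries, optimised at B3LYP-D3(BJ)/def2-SVP, serves both levels.

The reaction energy of this step is 16.5 kcal/mol at M06-2X/def2-TZVP, 18.5 kcal/mol at ωB97M-V/def2-TZVP: the reaction energy shifts by +2.0 kcal/mol.

In this class, with 46 steps counted, shifts run from +1.6 kcal/mol to +3.2 kcal/mol in eight cases of ten, with a median of +2.5 kcal/mol; this step is among those counted and lies inside that span.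

As to a further step of the class, its reaction energy at M06-2X/def2-TZVP plus 2.5 kcal/mol stands for the one at ωB97M-V/def2-TZVP, with a margin of 0.9 kcal/mol, that span's farthest reach from its median; that margin is on the change of level alone.

This step by the rule: 16.5 kcal/mol plus 2.5 kcal/mol comes to 19.0 kcal/mol; the value computed at ωB97M-V/def2-TZVP is 18.5 kcal/mol, a gap of 0.5 kcal/mol, inside the margin.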